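For the step `[BH3-:4][NH3+:6].C/[N:3]=[CH:2]/c1cccc(F)c1>>[BH2:4][NH2:6].C[NH:3][CH2:2]c1cccc(F)c1`, which bonds change, what is its barrier, and what does it tell us about a next step of its class?

Bonds H6-N3 and H4-C2 have to be made, and bonds H6-N6 and B4-H4 have to be broken. The step drawn here, read from left to right, is a transfer of two hydrogens from an amine borane to an imine. The amine borane is a two-atom core of boron B4 and nitrogen N6, joined by one drawn bond. B4 carries three hydrogens, H4 among them, and a formal negative charge. N6 carries three hydrogens, H6 among them, and a formal positive charge. The imine has its double bond between carbon C2 and nitrogen N3. C2 carries one hydrogen and a benzene ring with a fluorine atom meta to the point of attachment. N3 carries a methyl group and no hydrogen, and as drawn the methyl group and the ring stand on opposite sides of the double bond. H6 passes from nitrogen to nitrogen, from N6 to N3. H4 passes from boron to carbon, from B4 to C2. Two molecules enter and two leave, and no new bond joins a heavy atom of one partner to a heavy atom of the other. The methyl group, the ring and its fluorine atom take no part in the bond changes. C2-N3 drops to a single bond, and the imine has become a secondary amine: N3 now bears the former H6, and C2 bears the former H4 beside its original hydrogen. B4 and N6 are left with two hydrogens each and no formal charges.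

Electronic energies in the gas phase, barriers from the separated molecules; both levels on geometries from B3LYP-D3(BJ)/def2-SVP. The barrier of this step: 6.9 kcal/mol at B3LYP-D3(BJ)/def2-SVP; 14.0 kcal/mol at ωB97M-V/def2-TZVP; the move, +7.1 kcal/mol. The 52 steps of its class computed alike show +7.1 kcal/mol in the median for that change, eight of ten between +6.5 kcal/mol and +8.6 kcal/mol: this step lies inside that span. A next step of this class computed alike: its barrier at B3LYP-D3(BJ)/def2-SVP plus the class's median, give or take 1.5 kcal/mol, is what to expect at ωB97M-V/def2-TZVP: it held in eight of ten or more of these steps. For this step the sum is 14.0 kcal/mol and the barrier at ωB97M-V/def2-TZVP 14.0 kcal/mol: 0.0 kcal/mol apart, within the allowance; taken as it is, the barrier at B3LYP-D3(BJ)/def2-SVP misses that at ωB97M-V/def2-TZVP by 7.1 kcal/mol; this step is one of the 52 steps counted.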